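`CC[CH:2]=[N+:7]=[N-:9].C[C:6]([N+](=O)[O-])=[CH2:3]`

Notes to self. The ring of atoms in which the bonds change has five members; going round it: C2, C3, C6, N9, N7, and back to C2.

Two molecules feed that ring. One is diazopropane, `CC[CH:2]=[N+:7]=[N-:9]`. C2 is its diazo carbon, holding one hydrogen and an ethyl group, and it is double-bonded to N7, which is double-bonded to the terminal N9. As drawn, N7 carries the positive formal charge and N9 the negative one. The other molecule is a propene with a nitro group on its inner carbon, `C[C:6]([N+](=O)[O-])=[CH2:3]`. C6 is that inner carbon, with the nitro group and a methyl group on it. C3 is the bare methylene end, double-bonded to C6.

Two bonds form in this step: C2-C3 joins the diazo carbon to the methylene end, and N9-C6 joins the terminal nitrogen to the substituted carbon. C2-N7 drops to a single bond. C3-C6 drops to a single bond. N7-N9 is drawn double on both sides of the arrow. The formal charges on N7 and N9 are gone in the product, while the nitro group keeps its own as drawn.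

The product is `CC[C@@H:2]1[N:7]=[N:9][C@:6](C)([N+](=O)[O-])[CH2:3]1`, a single five-membered ring with two adjacent nitrogens. The ethyl group stays on C2, which keeps its hydrogen and is now bonded to N7 and C3. The methyl and nitro groups both stay on C6, now bonded to N9 and C3, and neither group is part of the ring. C3 is a ring methylene between C2 and C6. N7 and N9 are joined by a double bond inside the ring. C2 and C6 are both stereocentres as drawn.

This reaction's class has a card, which rests on 55 reactions of our own computing; each is, as drawn, a 1,3-dipolar cycloaddition of a diazo compound to an alkene, and has a path that joins its two ends; all of them are computed here along the path that bonds the substituted carbon of the alkene to the nitrogen end of the dipole, pair a diazo compound with a 1,1-disubstituted alkene, and vary in the group on the diazo carbon and in the second group on the carbon that bears a methyl group. Energies are electronic energies at ωB97M-V/def2-TZVP//B3LYP-D3(BJ)/def2-SVP in the gas phase; a barrier counts from the separated molecules. The card's barriers have a median of 16.9 kcal/mol; eight of ten lie between 11.4 kcal/mol and 22.4 kcal/mol. The card's test on itself: each member is left out in turn and given the median of the others; the mean absolute error is 3.8 kcal/mol, and 31% of the estimates lie within two kcal/mol. The card's estimate for this reaction, made without it, comes to 16.9 kcal/mol. Its calculated barrier is 5.5 kcal/mol. Among the card's barriers this one lies under the lower end of the span that holds eight of ten. At 11.4 kcal/mol too high, the estimate's miss is larger than the card's mean error of 3.8 kcal/mol. At the saddle point, C2-C3 measures 2.11 Å to 2.24 Å in eight of ten of the card's reactions, 2.20 Å by the card's estimate and 2.16 Å in the calculation; N9-C6 measures 2.21 Å to 2.47 Å in eight of ten of the card's reactions, 2.32 Å by the card's estimate and 2.47 Å in the calculation. As judged by how far its bonds have changed, the saddle point is early.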